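`Brc1ccc(/[CH:1]=[S+:6]/[O-:4])cc1.CS[CH:7]=[CH2:2]`

Five atoms make up the ring in which the bonds change: C1, S6 and O4 belong to the sulfine, C7 and C2 to the alkene. The reaction as drawn is `Brc1ccc(/[CH:1]=[S+:6]/[O-:4])cc1.CS[CH:7]=[CH2:2]>>CS[C@H:7]1[C@@H:1](c2ccc(Br)cc2)[S:6][O:4][CH2:2]1`. As drawn, from left to right, this step is a 1,3-dipolar cycloaddition of a sulfine (a thiocarbonyl oxide) to an alkene. In the sulfine, C1 carries the para-bromophenyl group and is joined to S6 by a double bond, while S6 bears the formal positive charge and O4 the formal negative charge. In the alkene, C7 carries the methylthio group and C2 is the methylene end. Two bonds form, C1-C7 and O4-C2, and with them the ring closes. C1-S6 drops to a single bond, and C7-C2 drops to a single bond as well. Read around the drawn product, the ring runs from C1 to S6, on to O4, on to C2, on to C7 and back to C1. The bromophenyl group stays on C1 and the methylthio group on C7, and C2 is now a methylene group between O4 and C7. The oxygen end of the sulfine thus meets the methylene end of the alkene, and the carbon end of the sulfine meets the carbon that bears sulfur. The transition state on this path is endo, with the methylthio group as the reference group.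

What stays open is where the transition state lies, how high it stands and how far the bond changes have come there. The lengths and bond orders of C1-C7 and O4-C2 serve as the guides along the path. Unless something else is named, an energy here is an electronic energy at B3LYP-D3(BJ)/def2-SVP in the gas phase, and a barrier is counted from the complex of the two partners. The bond orders are of Wiberg's kind, in the IAO basis and the charges are IAO charges.

On the way up, attention goes to C1 and C7 and to O4 and C2. 24% into the stretch of the path in which the bonds change, the electronic energy at B3LYP-D3(BJ)/def2-SVP in the gas phase stands at 10.5 kcal/mol above the complex of the two partners; C1-C7 is 2.61 Å long (bond order 0.10), O4-C2 is 2.25 Å long (0.16). Where does the transition state lie? The transition state lies at 48% of the stretch of the path in which the bonds change. How high does the path reach at this saddle point? The calculation finds a barrier in electronic energy above the complex of the two partners at B3LYP-D3(BJ)/def2-SVP in the gas phase that comes to 15.8 kcal/mol. Right beside it stands a barrier in electronic energy above the complex of the two partners at ωB97M-V/def2-TZVP//B3LYP-D3(BJ)/def2-SVP in the gas phase that comes to 24.6 kcal/mol. How far have the bond changes come at the transition state? Judged by how far the bond changes have come at the transition state, 38% on average (under 40% early, over 60% late), the transition state is early; the per cent of the stretch says where it lies on the way, which is another measure. The path has a single stage.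

Past the saddle point, the atoms to look at are once more C1, C7, O4 and C2. 97% into the stretch of the path in which the bonds change, the electronic energy at B3LYP-D3(BJ)/def2-SVP in the gas phase stands at 18.6 kcal/mol below the complex of the two partners; C1-C7 is 1.79 Å long (bond order 0.86), O4-C2 is 1.45 Å long (0.94). At 97% of that stretch the path is not yet at its end: the energy there lies 10.8 kcal/mol above the minimum at the product end of the path. The step comes with a reaction energy of -29.4 kcal/mol in electronic energy between the minima at the two ends of the path at B3LYP-D3(BJ)/def2-SVP in the gas phase.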